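`C[C:2]#[N+:9][CH2-:1].CC(=O)[C:6](C)=[CH2:8]>>CC(=O)[C@:6]1(C)[CH2:1][N:9]=[C:2](C)[CH2:8]1`

`C[C:2]#[N+:9][CH2-:1].C[C:6](C(F)(F)F)=[CH2:8]>>C[C:2]1=[N:9][CH2:1][C@@:6](C)(C(F)(F)F)[CH2:8]1`

One class holds both reactions shown: taken from left to right as drawn, either one is a 1,3-dipolar cycloaddition of a nitrile ylide to an alkene.

The one change between the two reactions is the group on C6: the acetyl member carries an acetyl group there, the trifluoromethyl member a trifluoromethyl group. On the left-hand side of each stand two molecules. One is the nitrile ylide, a chain of C1, N9 and C2 with a formal negative charge on the methylene carbon C1 and a formal positive charge on N9. The other is an alkene, in which the terminal methylene carbon C8 is doubly bonded to C6. On the right-hand side of each stands one molecule, a five-membered ring that runs through C1, N9, C2, C8 and C6. The right-hand side has two bonds that the left-hand side lacks: C2-C8 forms and C1-C6 forms. C8-C6 drops to a single bond, the carbon-nitrogen triple bond of the ylide stands as a double bond in the ring, and both formal charges are gone. On both sides the varied group is bonded directly to C6, an atom whose bonds change: an alkene carbon on the left-hand side, a ring carbon bearing the new bond C1-C6 on the right-hand side.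

Two reaction energies within 1.0 kcal/mol of each other are too close to call; otherwise the more negative one is named as the lower; either member's reaction energy is a difference between the separate, relaxed molecules of the two sides: right-hand side less left-hand side; the structures of reactants and products were optimised once, at B3LYP-D3(BJ)/def2-SVP, and their harmonic frequencies come from that level too; neither the level nor the medium changes: each number is a reaction energy at B3LYP-D3(BJ)/def2-SVP in the gas phase; each free energy is that of ideal gases at 1 atm and 298.15 K; a product that is one molecule has less free motion than the two reactants had, and only the free energy counts that loss of entropy. In electronic energy, -68.7 kcal/mol is computed as the reaction energy of the acetyl member, -74.1 kcal/mol as that of the trifluoromethyl member, so that the trifluoromethyl member lies 5.4 kcal/mol lower. The acetyl member has a reaction energy of -49.4 kcal/mol in free energy, the trifluoromethyl member one of -54.2 kcal/mol: a difference of 4.8 kcal/mol, and the trifluoromethyl member lies lower. Run the trifluoromethyl member's reaction forwards and the acetyl member's backwards, on paper: the energy of that exchange is the trifluoromethyl member's reaction energy less the acetyl member's. Between electronic energy and free energy the shifts in reaction energy are +19.3 kcal/mol for the acetyl member, +19.9 kcal/mol for the trifluoromethyl member; the difference between the two changes by 0.6 kcal/mol, from -5.4 kcal/mol to -4.8 kcal/mol. For 328 counted pairs from 315 reactions of the class, this change of the kind of energy shifts a reaction energy by 19.5 kcal/mol and the difference within a pair by 0.5 kcal/mol, median sizes; in eight pairs out of ten the difference changes by at most 0.9 kcal/mol; 225 pairs can be ranked in electronic energy, and in free energy the ranking is unchanged in 198, reversed in none and lost, as too close, in 27; this pair is one of the pairs counted for the class. For one more pair from the class, no correction is applied: the difference in electronic energy is taken over in free energy, and eight times out of ten that misses by 0.9 kcal/mol or less; the lower member stays the lower in 198 of 225 pairs that can be ranked; single reaction energies are shifted at least twice as much, 19.5 kcal/mol against 0.5 kcal/mol in the median; the 0.9 kcal/mol reflects how the differences scatter, not how accurate the harmonic treatment is. Carried over unchanged, this pair's difference would be off by 0.6 kcal/mol, within the 0.9 kcal/mol allowed; the ranking is the same both times: the trifluoromethyl member lies lower in electronic energy and in free energy.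

How often such an estimate holds was counted on some computed cases of the class; for further cases it may hold less often.

B3LYP-D3(BJ)/def2-SVP puts the electronic reaction energies too high: on the same geometries ωB97M-V/def2-TZVP gives -76.1 kcal/mol for the acetyl member and -80.8 kcal/mol for the trifluoromethyl member.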